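`C[O:9][C:4][CH3:1]`

Notes to self, reading the drawing. C4 is the carbene carbon, and the group on it is a methoxy group, attached through O9. Next to C4 sits C1, a methyl carbon, and H1 is one of its three hydrogens. The step as drawn: `C[O:9][C:4][CH3:1]>>C[O:9][CH:4]=[CH2:1]`. In plain structures, the left side is `C[C]OC` and the right side is `C=COC`. The step drawn here, read from left to right, is a 1,2-shift of hydrogen in a singlet carbene.

The left side is one molecule, the carbene, with two bonds drawn at C4 and no hydrogen on it. The right side is also one molecule, methyl vinyl ether, an isomer of the carbene. New on the product side is H1-C4, which gives C4 a hydrogen. Gone is H1-C1, which leaves C1 as a methylene end. C1-C4 rises to a double bond, and these two carbons make up the vinyl unit of the ether. H1 lands on the carbon that bears O9.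

Throughout this class one molecule becomes another; each reaction energy is the difference between the reactant and the product, each at its lowest located minimum: what the product side has, less what the reactant side has; everything here is at B3LYP-D3(BJ)/def2-SVP in the gas phase, the geometries and harmonic frequencies too. This step has an electronic reaction energy of -50.0 kcal/mol; with zero-point energy it stands at -47.9 kcal/mol: a correction of +2.1 kcal/mol. The correction is a change in zero-point energy, the energy that every vibration keeps even at absolute zero: as many molecules leave as entered, and what changes is how stiff the vibrations are. Class aside, over 14,077 computed steps in which one molecule becomes another, none larger than 26 non-hydrogen atoms, the corrections have their median at 0.0 kcal/mol; -0.9 kcal/mol to +1.8 kcal/mol holds four in five; for a step whose class is not counted, that gives: the electronic reaction energy as it stands, margin 1.8 kcal/mol. Within the class, over 117 counted steps, the correction has its median at +1.6 kcal/mol; +0.8 kcal/mol to +2.0 kcal/mol holds four of five; the step told here stands over that range. The class's rule gives a further step's reaction energy with zero-point energy as its electronic reaction energy plus 1.6 kcal/mol, give or take 0.8 kcal/mol, that range's farthest reach from its median; both margins are on the correction between the two kinds of energy, neither on the level's own error. Worked on this step, the rule by the count of molecules keeps -50.0 kcal/mol; computed: -47.9 kcal/mol; 2.1 kcal/mol apart, outside the count's margin of 1.8 kcal/mol. The class's rule, worked likewise: -50.0 kcal/mol plus 1.6 kcal/mol gives -48.4 kcal/mol, 0.5 kcal/mol from the computed -47.9 kcal/mol, inside the class's margin of 0.8 kcal/mol; on this step the class's rule is the closer of the two; a step beyond the end of the class's range that lies nearer the median can still lie inside the class's margin, which is that range's longer side.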